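`N#Cc1cccc([C:7]2=[CH:6][CH2:9][CH2:8]2)c1>>N#Cc1cccc([C:7]([CH:6]=[CH2:9])=[CH2:8])c1`

`CC(C)O[C:7]1=[CH:6][CH2:9][CH2:8]1>>CC(C)O[C:7]([CH:6]=[CH2:9])=[CH2:8]`

The two reactions shown share their class: either one, taken from left to right as drawn, is an electrocyclic ring opening of a cyclobutene.

One group separates the two reactions: the 3-cyanophenyl member carries a 3-cyanophenyl group where the isopropoxy member carries an isopropoxy group. On the left-hand side of each reaction stands a four-membered carbon ring holding one double bond. On the right-hand side the ring is gone, and an open chain of four carbons with two double bonds stands in its place. The bond changes are the same in both members. C9-C8 breaks. C6-C7, the double bond of the ring, drops to a single bond. C9-C6 rises to a double bond, and C7-C8 rises to a double bond. On the right-hand side C7 carries C8 as a methylene end and also C6, and C6 carries C9 as a second methylene end.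

The changed group sits on C7 on both sides, and C7 is an atom whose bonds change. In the 3-cyanophenyl member a carbon of the benzene ring is bonded to C7, and the cyano group stands further off, at the meta position of that ring. In the isopropoxy member an oxygen is bonded to C7, and the isopropyl part stands further off, on that oxygen.

Two reaction energies within 1.0 kcal/mol of each other are too close to call; otherwise the more negative one is named as the lower; reactants and products keep the structures optimised at B3LYP-D3(BJ)/def2-SVP, where their harmonic frequencies are computed as well; either member's reaction energy is a difference between the reactant and the product, each at its lowest located minimum: right-hand side less left-hand side; what is compared throughout is the reaction energy at B3LYP-D3(BJ)/def2-SVP in the gas phase; free energy is meant at 298.15 K, with each molecule as an ideal gas at 1 atm.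

The reaction energies in electronic energy are -5.9 kcal/mol (the 3-cyanophenyl member) and -8.6 kcal/mol (the isopropoxy member); the isopropoxy member's reaction energy is the lower of the two, by 2.7 kcal/mol.

The 3-cyanophenyl member has a reaction energy of -6.9 kcal/mol in free energy, the isopropoxy member one of -9.8 kcal/mol; the difference comes to 2.9 kcal/mol, and the lower value belongs to the isopropoxy member.

The isopropoxy member's reaction energy less the 3-cyanophenyl member's equals the energy of an exchange on paper, in which the isopropoxy member's reaction runs forwards and the 3-cyanophenyl member's backwards.

On going from electronic energy to free energy the reaction energy of the 3-cyanophenyl member shifts by -1.0 kcal/mol, the one of the isopropoxy member by -1.2 kcal/mol; the difference reads -2.7 kcal/mol in electronic energy and -2.9 kcal/mol in free energy and so changes by 0.2 kcal/mol.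

For 177 pairs from 120 reactions of the class, by size, reaction energies shift by 1.2 kcal/mol in the median and differences change by 0.4 kcal/mol; eight in ten differences change by no more than 0.7 kcal/mol; ranking is possible in electronic energy for 114 pairs: in free energy the ranking comes out the same in 108, opposite in none, too close to call in 6; this pair was itself counted.

On a further pair from this class, take the difference as it stands in electronic energy and use that value in free energy: eight pairs out of ten stay within 0.7 kcal/mol; of the 114 ranked pairs the ranking survives in 108; for a single reaction energy the median shift is 1.2 kcal/mol, two times the difference's 0.4 kcal/mol or more; the accuracy of the harmonic treatment is not what these counts test.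

Held against that rule, this pair's difference changes by 0.2 kcal/mol, within the rule's 0.7 kcal/mol; the ranking is the same both times: the isopropoxy member lies lower in electronic energy and in free energy.

How often such an estimate holds was counted on some computed cases of the class; for further cases it may hold less often.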